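At the reactant end of the path, before any bond has started to change, one open-chain molecule holds every atom that will react, and the step as drawn, with its labels, is `COC(=O)O[C:8](/[CH:7]=[CH:3]/CCC[CH:9]=[CH2:1])=[CH2:4]>>COC(=O)O[C:8]1=[CH:7][C@H:3]2CCC[C@@H:9]2[CH2:1][CH2:4]1`. As drawn, from left to right, this step is an intramolecular Diels-Alder reaction.

The open chain has two unsaturated parts. One is a diene of four carbons in a row, C4, C8, C7 and C3: C4 is a methylene end doubly bonded to C8, C8 is singly bonded to C7, and C7 is doubly bonded to C3. The other is a terminal alkene at the far end of the chain, where C9 bears one hydrogen and C1 is a methylene end. Three methylene groups link C3 to C9, and they take no part in the bond changes.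

The groups on the reacting atoms can be read off one by one. C8, an inner carbon of the diene, bears the oxygen of a methyl carbonate group; that oxygen is bonded to a carbonyl carbon, which also carries a methoxy group. C7, the other inner carbon, bears a hydrogen. C3 bears a hydrogen and the tether, and C9 bears a hydrogen and the other end of that tether. C4 and C1 bear hydrogens alone.

Two bonds form in this step, and none breaks. C3-C9 is the new bond between the two tethered carbons, and C4-C1 is the new bond between the two methylene ends. Three drawn double bonds give way: C3-C7 drops to a single bond, C8-C4 drops to a single bond and C9-C1 drops to a single bond. C7-C8 rises to a double bond, so the carbonate oxygen stays on C8, now an alkene carbon of the new ring.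

The product has a six-membered ring fused to a five-membered ring. The carbocycle made by the step runs through C8, C7, C3, C9, C1 and C4. The tether, with C3 and C9, makes up the other ring, and these two atoms are shared by both rings. Each is drawn as a stereocentre bearing one hydrogen.

How far a bond has come means the share that it has made of its change in Wiberg bond order between the path's two ends; energies are electronic, at B3LYP-D3(BJ)/def2-SVP, in the gas phase, counted from the minimum at the reactant end of the path. The barrier comes to 19.9 kcal/mol, the reaction energy to -35.8 kcal/mol. The saddle point in numbers: C3-C9 2.22 Å (bond order 0.35) and C4-C1 2.24 Å (bond order 0.39). On the mean the two forming bonds have come 37% of their way at the saddle point; the 166 steps of its class computed alike show a median of 35%, eight of ten between 33% and 38%: this step lies at the upper edge of that span, within a point of its end. These steps split at their median reaction energy, -36.3 kcal/mol: the more downhill half has its saddle points at a median of 34%, the other half at 37%: in this class the bonds have come less far at the saddle points of the more downhill steps; this step is of the less downhill half. Three classes, computed alike and ordered by their median reaction energies, each with that median and, behind it, the median of how far the bonds have come at its saddle points: this step's class, 166 steps: -36.3 kcal/mol, 35%; a 1,3-dipolar cycloaddition of a nitrone to an alkene, 415 steps: -20.9 kcal/mol, 39%; a loss of carbon dioxide from a 1,3,4-oxathiazol-2-one to a nitrile sulfide, 44 steps: +8.6 kcal/mol, 62%. Eight of ten or more of the steps of this step's class keep within 3 points of its median; allow for as much on a next step of the class; less far the more downhill that next step is.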